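`[CH2:8]=[CH:6][CH:2]=[CH2:1].CC[C:3](C)=[S:4]`

Let us start with what the drawing hands us. C3 carries a methyl group and an ethyl group and is double-bonded to S4, so the thiocarbonyl carbon has two alkyl groups on it and the sulfur has none. On the other partner, C8 and C1 are bare methylene ends, with C6 and C2 between them and no substituent anywhere along the chain. Here is the step on the board: `[CH2:8]=[CH:6][CH:2]=[CH2:1].CC[C:3](C)=[S:4]>>CC[C@:3]1(C)[CH2:8][CH:6]=[CH:2][CH2:1][S:4]1`. The step drawn here, read from left to right, is a hetero-Diels-Alder reaction of a diene with a thiocarbonyl compound. Reading across, C8-C3 forms and C1-S4 forms, so two new bonds close a six-membered ring. C3-S4 drops to a single bond, C8-C6 and C2-C1 drop to single bonds, and C6-C2 rises to a double bond.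

How high is the barrier of this step? And when one of us quotes a figure, what is it counted from, and with which method? We need a convention before we write anything down: unless something else is named, barriers are counted from the separated molecules and given in electronic energy, in the gas phase, at ωB97M-V/def2-TZVP//B3LYP-D3(BJ)/def2-SVP. At the saddle point the reacting atoms form a ring of six atoms, and it is the exo one, with the ethyl group as the reference. For this structure the calculation finds a barrier of 14.1 kcal/mol above the separated molecules, in electronic energy at ωB97M-V/def2-TZVP//B3LYP-D3(BJ)/def2-SVP in the gas phase.

The two partners also form a complex at the reactant end of the path, and that minimum is a starting point of its own. Counted from there, we write down a barrier of 15.2 kcal/mol above the complex of the two partners, in electronic energy at ωB97M-V/def2-TZVP//B3LYP-D3(BJ)/def2-SVP in the gas phase. How far apart do the two zeros lie? Counted from the complex of the two partners the barrier in electronic energy at B3LYP-D3(BJ)/def2-SVP in the gas phase is 2.3 kcal/mol higher than counted from the separated molecules. Keep basis-set superposition in mind: with a double-zeta basis, partners that sit close use each other's basis functions, so the complex and the saddle point both come out a few kcal/mol too low relative to the separated molecules.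

Now we leave the structures alone and change only the method. One set of structures, the saddle point and the minima on both sides as optimised at B3LYP-D3(BJ)/def2-SVP, gives a barrier in electronic energy above the separated molecules in the gas phase of 7.7 kcal/mol at B3LYP-D3(BJ)/def2-SVP, 11.5 kcal/mol at M06-2X/6-311+G(d,p), 10.1 kcal/mol at M06-2X/6-31G(d), 12.8 kcal/mol at ωB97X-D/def2-SVP and 14.1 kcal/mol at ωB97M-V/def2-TZVP. Let us set each of these against the method that produced the geometries, one at a time. Starting with the smallest basis on the board, going from B3LYP-D3(BJ)/def2-SVP to M06-2X/6-31G(d)//B3LYP-D3(BJ)/def2-SVP, in electronic energy in the gas phase, raises the barrier, counted from the separated molecules, by 2.4 kcal/mol. Next in line, going from B3LYP-D3(BJ)/def2-SVP to M06-2X/6-311+G(d,p)//B3LYP-D3(BJ)/def2-SVP, in electronic energy in the gas phase, raises the barrier, counted from the separated molecules, by 3.8 kcal/mol. And for the remaining entry, going from B3LYP-D3(BJ)/def2-SVP to ωB97X-D/def2-SVP//B3LYP-D3(BJ)/def2-SVP, in electronic energy in the gas phase, raises the barrier, counted from the separated molecules, by 5.1 kcal/mol.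

Where does the step lead? It ends in the ring `CC[C@]1(C)CC=CCS1`. The step has a reaction energy of -35.5 kcal/mol between the minima at the two ends of the path, in electronic energy at ωB97M-V/def2-TZVP//B3LYP-D3(BJ)/def2-SVP in the gas phase. We also note a reaction energy of -32.1 kcal/mol between the minima at the two ends of the path, in electronic energy at B3LYP-D3(BJ)/def2-SVP in the gas phase.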